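Bonds to make and break in `[H]/N=[CH:5]\[C:1](=N/[H])[C:9](=O)[OH:3]>>N=[C:1]=[C:9]=O.[H]/N=[CH:5]\[OH:3]`: C5-O3 has to form, C1-C5 and C9-O3 have to break, and C9-C1 rises to a double bond. This step is classed by the bonds that change in it: a carbon-oxygen bond forms, a carbon-carbon bond breaks, a carbon-oxygen bond breaks and a carbon-carbon single bond becomes a double bond; the other members are steps that start from one molecule, taken from two public data sets and computed anew, that share this pattern. For the class it counts which bonds change and which of them share an atom, nothing else in the molecule; no member has more than 10 non-hydrogen atoms. The reactant is one open chain of three carbons, C5, C1 and C9, with no ring as drawn. C5 is an imine carbon: it carries one hydrogen and a double bond to an imine nitrogen, which has a hydrogen of its own. C1, the middle carbon, carries no hydrogen; it has a double bond to a further imine nitrogen, again with one hydrogen, and single bonds to C5 and C9. C9 is the carbon of a carboxylic acid group, with a carbonyl oxygen and the hydroxyl oxygen O3. The two imine groups therefore stand on neighbouring carbons, and the acid group hangs on C1. At the saddle point the reacting atoms C1, C5, O3 and C9 form a ring of four atoms. Two molecules come out of this one. In `N=[C:1]=[C:9]=O` the new feature is the unbroken run of double bonds: C1 now bears just its imine nitrogen and C9, and C9 bears just C1 and the carbonyl oxygen. In `[H]/N=[CH:5]\[OH:3]` the hydroxyl oxygen O3 now sits on C5. Gas phase, electronic energies, barriers from the minimum at the reactant end of the path; the geometries come from B3LYP-D3(BJ)/def2-SVP. The barrier of this step: 92.3 kcal/mol at B3LYP/def2-SVP; 92.2 kcal/mol at B3LYP-D3(BJ)/def2-SVP; the move, -0.1 kcal/mol. The class's own record, 343 steps computed alike: a median move of -0.1 kcal/mol, eight of ten from -0.8 kcal/mol to +0.4 kcal/mol: this step lies inside that span. In the median the class hardly moves, by -0.1 kcal/mol: what matters is the allowance; what carries over to a next step computed alike is the barrier at B3LYP/def2-SVP plus the class's median, with an allowance of 0.7 kcal/mol, as an estimate of the barrier at B3LYP-D3(BJ)/def2-SVP: in the class itself that held for eight of ten or more of the steps. Taken as it is, this step's barrier at B3LYP/def2-SVP misses the one at B3LYP-D3(BJ)/def2-SVP by 0.1 kcal/mol; once the median is added the distance is 0.0 kcal/mol (the sum: 92.2 kcal/mol): within the allowance. This step belongs to the 343 steps counted.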